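Let us start with what sits where in `C[C:9](=[CH2:7])[C:8](F)=[CH2:4].C/[N:1]=[CH:2]/C1CC1>>C[C:9]1=[C:8](F)[CH2:4][C@H:2](C2CC2)[N:1](C)[CH2:7]1`. Fluorine sits on C8 and a methyl group sits on C9, the two inner carbons of the chain that runs from C4 to C7. C4 and C7 are bare methylene ends. In the other molecule, N1 carries a methyl group and C2 carries a cyclopropyl group. C4-C2 forms and C7-N1 forms. The product ring holds six atoms. C8-C9 rises to a double bond, while C4-C8 drops to a single bond, C9-C7 drops to a single bond and C2-N1 drops to a single bond.

The step drawn here, read from left to right, is a hetero-Diels-Alder reaction of a diene with a heterodienophile. We follow the exo path, whose saddle point has a ring of six reacting atoms.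

How high a climb would one expect from the structures alone? The forecaster reasoned that the fluorine and the methyl group on the inner carbons should leave bond formation at C4 and C7 unhindered. The forecaster judged the imine unactivated and expected a poor match of electron demand. The forecaster thought that the methyl group on N1 would add some resistance as C7-N1 closes. The climb was expected to exceed that of an all-carbon cycloaddition of a comparably substituted alkene. The forecaster argued that trading two pi bonds for two new sigma bonds should be strongly exothermic in electronic energy. The forecaster assumed that the change around the fluorine would be roughly neutral.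

Before any number, we fix our terms: unless something else is named, an energy here is an electronic energy at ωB97M-V/def2-TZVP on geometries from B3LYP-D3(BJ)/def2-SVP in the gas phase and a barrier is counted from the separated molecules. For this exo step the calculation finds a barrier of 25.4 kcal/mol at ωB97M-V/def2-TZVP//B3LYP-D3(BJ)/def2-SVP in the gas phase, in electronic energy, above the separated molecules. The blind forecast of 28.0 kcal/mol for the barrier in electronic energy above the separated molecules at ωB97M-V/def2-TZVP//B3LYP-D3(BJ)/def2-SVP in the gas phase lies 2.6 kcal/mol over the calculated value.

Now we walk through the kinds of energy, starting from that bare electronic value. Zero-point energy is the vibrational energy that every molecule keeps even at absolute zero. With that term included, we have a barrier of 26.9 kcal/mol at ωB97M-V/def2-TZVP//B3LYP-D3(BJ)/def2-SVP in the gas phase, in electronic energy with zero-point energy, above the separated molecules. Enthalpy comes next, with a barrier of 26.3 kcal/mol at ωB97M-V/def2-TZVP//B3LYP-D3(BJ)/def2-SVP in the gas phase, in enthalpy, above the separated molecules. Free energy then brings a barrier of 40.2 kcal/mol at ωB97M-V/def2-TZVP//B3LYP-D3(BJ)/def2-SVP in the gas phase, in free energy (harmonic, 1 atm), above the separated molecules. At B3LYP-D3(BJ)/def2-SVP in the gas phase, free energy (harmonic, 1 atm) in place of electronic energy raises the barrier, counted from the separated molecules, by 14.8 kcal/mol. The treatment of the low modes brings a barrier of 40.6 kcal/mol at ωB97M-V/def2-TZVP//B3LYP-D3(BJ)/def2-SVP in the gas phase, in free energy (low modes after Grimme, 1 atm), above the separated molecules. For the standard state we write down a barrier of 38.3 kcal/mol at ωB97M-V/def2-TZVP//B3LYP-D3(BJ)/def2-SVP in the gas phase, in free energy (harmonic, 1 M), above the separated molecules, and beside it a barrier of 38.7 kcal/mol at ωB97M-V/def2-TZVP//B3LYP-D3(BJ)/def2-SVP in the gas phase, in free energy (low modes after Grimme, 1 M), above the separated molecules.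

Now to where the step leads. The path ends with a -30.0 kcal/mol reaction energy at ωB97M-V/def2-TZVP//B3LYP-D3(BJ)/def2-SVP in the gas phase, in electronic energy, between the minima at the two ends of the path. We also note a -29.0 kcal/mol reaction energy at B3LYP-D3(BJ)/def2-SVP in the gas phase, in electronic energy, between the minima at the two ends of the path. The calculation adds a -32.9 kcal/mol reaction energy at ωB97M-V/def2-TZVP//B3LYP-D3(BJ)/def2-SVP in the gas phase, in electronic energy, between the separate, relaxed molecules of the two sides. The blind forecast of -36.0 kcal/mol for the reaction energy in electronic energy between the separate, relaxed molecules of the two sides at ωB97M-V/def2-TZVP//B3LYP-D3(BJ)/def2-SVP in the gas phase lies 3.1 kcal/mol under the calculated value.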